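`CC(=O)/[CH:5]=[N+:7](/C)[O-:6].COC[N:3]=[CH2:2]`

Question: for the step below, where on its path does the transition state lie, and how high does it stand?

The ring in which the bonds change holds five atoms, C5, N7, O6, N3 and C2, and the reaction that closes it is drawn as `CC(=O)/[CH:5]=[N+:7](/C)[O-:6].COC[N:3]=[CH2:2]>>COC[N:3]1[O:6][N:7](C)[C@@H:5](C(C)=O)[CH2:2]1`. As drawn, from left to right, this step is a 1,3-dipolar cycloaddition of a nitrone to an imine. This way round is computed here as a rival to the other one; whether partners of these two kinds take it in an experiment is not said here.

The dipole is `CC(=O)/[CH:5]=[N+:7](/C)[O-:6]`. C5 carries the acetyl group and one hydrogen, and a double bond joins it to N7. N7 bears a methyl group and the formal positive charge, and its neighbour O6 bears the formal negative charge. The partner is `COC[N:3]=[CH2:2]`, an imine whose methylene end C2 is double-bonded to N3, and N3 carries the methoxymethyl group. The product `COC[N:3]1[O:6][N:7](C)[C@@H:5](C(C)=O)[CH2:2]1` has a ring of five atoms: N3 is joined to O6, O6 to N7, N7 to C5, C5 to C2, and C2 back to N3. Reading the drawing, two bonds form, C5-C2 and O6-N3. C5-N7 drops to a single bond, and C2-N3 drops to a single bond as well. The transition state in question is the exo one, with the acetyl carbonyl group s-trans to the C5-N7 double bond.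

Two conventions apply to all that comes. Unless something else is named, an energy here is an electronic energy at B3LYP-D3(BJ)/def2-SVP in the gas phase, and a barrier is counted from the complex of the two partners. Charges are IAO charges and bond orders are Wiberg bond orders in the IAO basis.

The atoms to watch along the path are the pairs C5 with C2 and O6 with N3, which hold the two new bonds. At 27% of the stretch of the path in which the bonds change the electronic energy at B3LYP-D3(BJ)/def2-SVP in the gas phase is 17.2 kcal/mol above the complex of the two partners, with C5-C2 at 2.28 Å (bond order 0.17), O6-N3 at 2.36 Å (0.11).

Where does the transition state lie? The transition state lies at 54% of the stretch of the path in which the bonds change.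

How high does it stand? The calculation finds a barrier in electronic energy above the complex of the two partners at B3LYP-D3(BJ)/def2-SVP in the gas phase that comes to 25.3 kcal/mol, and beside it stands a barrier in electronic energy above the complex of the two partners at ωB97M-V/def2-TZVP//B3LYP-D3(BJ)/def2-SVP in the gas phase that comes to 27.6 kcal/mol.

How far have the two forming bonds come at that point? The two forming bonds have made 48% of their change in bond order at the transition state, on average: by that measure (under 40% early, over 60% late) it is central; where it lies on the way, in per cent of the stretch, is another measure. The path has a single stage.

On the product side of the transition state, the atoms to look at remain C5, C2, O6 and N3. At 98% of the stretch of the path in which the bonds change the electronic energy at B3LYP-D3(BJ)/def2-SVP in the gas phase is 15.5 kcal/mol above the complex of the two partners, with C5-C2 at 1.57 Å (bond order 0.93), O6-N3 at 1.65 Å (0.78). The point at 98% of that stretch is not the path's end: its energy stands 3.6 kcal/mol above the minimum at the product end of the path. The step carries a reaction energy in electronic energy between the minima at the two ends of the path at B3LYP-D3(BJ)/def2-SVP in the gas phase that comes to 11.9 kcal/mol.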